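`C[CH:3]1[NH:9][C:4](=O)[C:2]1(C)N`

How high is the barrier when this ring splits into two molecules?

A ring of four atoms carries the change: at the saddle point the reacting atoms C2, C3, N9 and C4 form that ring. The reaction as drawn is `C[CH:3]1[NH:9][C:4](=O)[C:2]1(C)N>>C/[CH:3]=[C:2](\C)N.O=[C:4]=[NH:9]`. In this step a carbon-carbon bond breaks, a carbon-nitrogen bond breaks, a carbon-carbon single bond becomes a double bond and a carbon-nitrogen single bond becomes a double bond; the steps of its class, steps that start from one molecule, taken from two public data sets and computed anew, all share this pattern of bonds between the same elements. Membership goes by the changing bonds and by which of them share an atom, not by what else the molecule bears; the largest member has 9 non-hydrogen atoms.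

The reactant, `C[CH:3]1[NH:9][C:4](=O)[C:2]1(C)N`, is a lactam whose four-membered ring runs through C2, C3, N9 and C4. C2 bears a methyl group and an amino group, and it is bonded to C3 and C4 in the ring. C3 carries a methyl group and one hydrogen. N9 is the ring nitrogen and bears one hydrogen, and C4 is the carbonyl carbon between N9 and C2. Two ring bonds break, C2-C4 and C3-N9, and these two share no atom. The products are two separate molecules. In the enamine `C/[CH:3]=[C:2](\C)N`, C2-C3 rises to a double bond, and the amino group now stands on an alkene carbon. In isocyanic acid, `O=[C:4]=[NH:9]`, N9-C4 rises to a double bond, and C4 now bears two double bonds, one to N9 and one to oxygen.

B3LYP-D3(BJ)/def2-SVP for energies, geometries and harmonic frequencies alike, an ideal gas at 298.15 K and 1 atm; in this class one molecule passes through the saddle point, and barriers count from the minimum at the reactant end of the path. A Gibbs free energy of activation adds to the electronic barrier the changes in zero-point energy, thermal enthalpy and, times minus the temperature, entropy. The electronic barrier of this step, 49.0 kcal/mol, becomes 45.5 kcal/mol in free energy: the correction amounts to -3.5 kcal/mol. -1.1 kcal/mol is the entropy term by itself: translation and nearly all rotation of the single molecule carry through to the saddle point unchanged. 77 steps counted for the class: a median correction of -3.5 kcal/mol, four in five between -4.7 kcal/mol and -2.2 kcal/mol; this step's correction lies inside that range. A margin of 1.3 kcal/mol around the electronic barrier less 3.5 kcal/mol took in at least four in five of these steps: keep it for a further step. Checked on this step itself: 45.5 kcal/mol from the rule, 45.5 kcal/mol from the calculation, a distance of 0.0 kcal/mol, inside the margin.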